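`O=[C:7]([N:3]=[N+:4]=[N-:5])[C:9]1(C2OCCO2)CCC1`

C9 sits in a cyclobutane ring and bears both a dioxolane ring and the acyl azide group, as drawn here: `O=[C:7]([N:3]=[N+:4]=[N-:5])[C:9]1(C2OCCO2)CCC1>>[N:5]#[N:4].O=[C:7]=[N:3][C:9]1(C2OCCO2)CCC1`. The step drawn here, read from left to right, is a Curtius rearrangement.

Left side: one molecule, the acyl azide. The five-membered dioxolane ring, with its two oxygens, is bound to C9 through the carbon between those oxygens. C7 is the carbonyl carbon, with a double bond to oxygen, a single bond to C9 and a single bond to N3. The azide is a chain of three nitrogens, N3, N4 and N5, with a formal plus charge on N4 and a formal minus charge on N5; N3-N4 and N4-N5 are both drawn double. Right side: two molecules. One is dinitrogen, made of N4 and N5. The other is the isocyanate, where N3 stands between C9 and C7 and C7 has its double bond to oxygen. C9 passes from C7 to N3: C9-N3 is the new bond and C9-C7 is gone. N3-N4 breaks as well, and that frees N4 and N5 as dinitrogen. C7-N3 rises to a double bond, and N4-N5 rises to a triple bond.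

The energies are electronic, in the gas phase; both levels are run on one set of geometries, from B3LYP-D3(BJ)/def2-SVP; a reaction energy is the difference between the separate, relaxed molecules of the two sides. The reaction energy of this step is -48.7 kcal/mol at B3LYP-D3(BJ)/def2-SVP, -58.1 kcal/mol at ωB97M-V/def2-TZVP; the shift is -9.4 kcal/mol. For this class (224 counted steps), the shift has a median of -9.1 kcal/mol, eight of ten from -9.6 kcal/mol to -8.6 kcal/mol; among those counted, this step lies inside that span. Given a further step of the class, the reaction energy at ωB97M-V/def2-TZVP is estimated as the one at B3LYP-D3(BJ)/def2-SVP less 9.1 kcal/mol, with a margin of 0.5 kcal/mol, as far as that span reaches from the median; the margin tells how well the one level can stand in for the other in this class, not how accurate either is. For this step the rule yields -48.7 kcal/mol less 9.1 kcal/mol, that is -57.8 kcal/mol; at ωB97M-V/def2-TZVP the calculation gives -58.1 kcal/mol, a gap of 0.3 kcal/mol, inside the margin.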